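`C[C:4]1([OH:9])C(N)C[CH:6]1O`

Let us put the bond changes on the board. C6-H9 forms. O9-H9 breaks. C6-C4 breaks. C4-O9 rises to a double bond. That is the whole bookkeeping of `C[C:4]1([OH:9])C(N)C[CH:6]1O>>C[C:4](C(N)C[CH2:6]O)=[O:9]`.

Now we look at where these atoms sit. In the reactant `C[C:4]1([OH:9])C(N)C[CH:6]1O` we have a carbocycle of four carbons. C4 carries a methyl group and the hydroxyl group made of O9 and H9. Its ring neighbour C6 carries a second hydroxyl group, and an amino group stands on the ring carbon on the other side of C4. When C6-C4 breaks, the carbocycle opens and we are left with the open chain `C[C:4](=[O:9])C(N)C[CH2:6]O`: a ketone at C4, and at the far end a hydroxyl-bearing C6 that now holds H9 as well.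

What does the hydrogen have to do? It leaves O9 and ends on C6, and O9 and C6 are both attached to C4. At the saddle point the reacting atoms C4, O9, H9 and C6 therefore form a ring of four atoms.

Two questions stand on the board. How high is the barrier of such a step? And how far does the answer depend on the level that we ask? The saddle point and the minima on both sides were optimised once, and every other level is a single point on those structures. Before any number we fix our convention: the level is B3LYP-D3(BJ)/def2-SVP in the gas phase and the energies are given in electronic energy, unless something else is named; a barrier is counted from the minimum at the reactant end of the path.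

We begin with the geometry's own level, where the step has a 71.5 kcal/mol barrier in electronic energy above the minimum at the reactant end of the path at B3LYP-D3(BJ)/def2-SVP in the gas phase. From end to end of the path the same calculation yields a reaction energy of -20.0 kcal/mol in electronic energy between the minima at the two ends of the path at B3LYP-D3(BJ)/def2-SVP in the gas phase.

Next we take the closest relative of that level by name. We then find a 71.8 kcal/mol barrier in electronic energy above the minimum at the reactant end of the path at B3LYP/def2-SVP//B3LYP-D3(BJ)/def2-SVP in the gas phase. Put as a difference, at B3LYP-D3(BJ)/def2-SVP, in electronic energy, the D3(BJ) dispersion term moves the barrier, counted from the minimum at the reactant end of the path, by 0.3 kcal/mol, which counts as about the same. The ring opening itself comes with a reaction energy of -19.5 kcal/mol in electronic energy between the minima at the two ends of the path at B3LYP/def2-SVP//B3LYP-D3(BJ)/def2-SVP in the gas phase.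

Now we turn to the next level on our list. Here the single points return a 74.9 kcal/mol barrier in electronic energy above the minimum at the reactant end of the path at M06-2X/def2-TZVP//B3LYP-D3(BJ)/def2-SVP in the gas phase. As for the shift, set against B3LYP-D3(BJ)/def2-SVP, M06-2X/def2-TZVP//B3LYP-D3(BJ)/def2-SVP raises the barrier, counted from the minimum at the reactant end of the path, by 3.4 kcal/mol, both in electronic energy in the gas phase. Between the two minima we read a reaction energy of -16.1 kcal/mol in electronic energy between the minima at the two ends of the path at M06-2X/def2-TZVP//B3LYP-D3(BJ)/def2-SVP in the gas phase.

One level remains. For the climb to the saddle point it has a 74.4 kcal/mol barrier in electronic energy above the minimum at the reactant end of the path at ωB97M-V/def2-TZVP//B3LYP-D3(BJ)/def2-SVP in the gas phase. For the opening of the carbocycle it has a reaction energy of -15.7 kcal/mol in electronic energy between the minima at the two ends of the path at ωB97M-V/def2-TZVP//B3LYP-D3(BJ)/def2-SVP in the gas phase. And for the shift, set against B3LYP-D3(BJ)/def2-SVP, ωB97M-V/def2-TZVP//B3LYP-D3(BJ)/def2-SVP raises the barrier, counted from the minimum at the reactant end of the path, by 2.9 kcal/mol, both in electronic energy in the gas phase.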